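The two partners are `[CH2:1]=[CH:2][CH:7]=[O:9]` and `C1CO[CH:6]=[CH:4]C1`. In the aldehyde, the methylene end C1 is joined to C2, C2 to the carbonyl carbon C7, and C7 bears O9. In the other partner, a ring of six atoms as drawn, C6 and C4 share a double bond; C6 carries the ring oxygen and C4 a ring methylene group.

Which bonds must change to reach `C1CO[C@@H:6]2[O:9][CH:7]=[CH:2][CH2:1][C@@H:4]2C1`? C1-C4 forms and O9-C6 forms. C1-C2 drops to a single bond, as do C7-O9 and C4-C6, while C2-C7 rises to a double bond. At the transition state the reacting atoms make a ring of six atoms, in the exo arrangement.

What would one expect from the structures alone? The forecaster reasoned that C1 would be the electrophilic end of the aldehyde. It reasoned that the ring oxygen on C6 would push electron density onto C4, so that C1 and C4 should pair up and their bond should change before O9-C6. The forecaster thought that the oxygen on C6 would steady the positive charge growing there. It still expected a single event with no intermediate, since the second bond should close with no separate barrier. The forecaster judged the pair to be well suited and expected an easy reaction with a barrier to suit. The transition state was expected to be central.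

Before any number, two conventions. On energies, unless something else is named, an energy here is an electronic energy at B3LYP-D3(BJ)/def2-SVP in the gas phase, and a barrier is counted from the complex of the two partners. On the bonds, the bond orders are of Wiberg's kind, in the IAO basis and the charges are IAO charges.

Where do the two new contacts stand near the start of the stretch? The place to look is the distance between C1 and C4 beside that between O9 and C6: 24% into the stretch of the path in which the bonds change, the electronic energy at B3LYP-D3(BJ)/def2-SVP in the gas phase stands at 17.3 kcal/mol above the complex of the two partners; C1-C4 is 2.26 Å long (bond order 0.23), O9-C6 is 2.44 Å long (0.09).

Where does the top of the path lie? In the calculation, the transition state comes at 41% of the stretch of the path in which the bonds change. On its position, the blind forecast that the transition state would be central does not hold: judged by how far the bond changes have come, the transition state is early.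

How high is that top? The path itself has a 21.2 kcal/mol barrier in electronic energy above the complex of the two partners at B3LYP-D3(BJ)/def2-SVP in the gas phase. On the same geometries the second method yields a 25.1 kcal/mol barrier in electronic energy above the complex of the two partners at ωB97M-V/def2-TZVP//B3LYP-D3(BJ)/def2-SVP in the gas phase. The blind forecast of 16.0 kcal/mol for the barrier in electronic energy above the complex of the two partners at B3LYP-D3(BJ)/def2-SVP in the gas phase was 5.2 kcal/mol too low.

What does the molecule look like beyond the top? The carbon-oxygen contact is now the one to watch: 73% into the stretch of the path in which the bonds change, the electronic energy at B3LYP-D3(BJ)/def2-SVP in the gas phase stands at 6.4 kcal/mol above the complex of the two partners; C1-C4 is 1.59 Å long (bond order 0.93), O9-C6 is 1.96 Å long (0.54).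

Do the two bonds change one after the other? Each has its own midpoint on the path: C1-C4 is half changed at 40% of the stretch of the path in which the bonds change, and O9-C6 is half changed at 65% of that stretch. Concerning the sequence, the blind forecast that C1-C4 would change before O9-C6 along the path holds: along the path O9-C6 lags behind C1-C4.

Is there any pause between them? As to the course of the path, the forecast that the path would run in one stage holds: along the path the bonds change in one stage.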